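Bonds to make and break in `O=C(c1ccco1)[CH:1]=[CH2:8].C[C:9](=[O:4])[O:2][OH:10]>>O=C(c1ccco1)[C@H:1]1[CH2:8][O:10]1.C[C:9]([OH:4])=[O:2]`: C8-O10, C1-O10 and H10-O4 form, O10-H10 and O10-O2 break. The step drawn here, read from left to right, is an epoxidation of an alkene by a peracid (the Prilezhaev reaction).

Notes on the alkene partner, `[CH2:8]=[CH:1]C(=O)c1ccco1`: a ketone whose carbonyl carbon carries a vinyl group on one side and a furan ring on the other, attached through the ring carbon next to the ring oxygen. The vinyl group is the reacting part. C1 is its inner carbon, bearing one hydrogen and the carbonyl carbon. C8 is the terminal carbon, a methylene end with two hydrogens. The ketone oxygen and the five-membered furan ring carry no labels in the drawing, and no bond of theirs changes.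

The other partner, `C[C:9](=[O:4])[O:2][OH:10]`, is peracetic acid. C9 bears a methyl group, a double bond to O4 and a single bond to O2. O2 is linked to O10, and O10 holds H10. O10 is the atom handed over: it leaves O2, gives up H10 and ends up on both alkene carbons, while H10 goes across to O4. C8-C1 drops to a single bond. C9-O4 drops to a single bond, and O2-C9 rises to a double bond.

New in `O=C(c1ccco1)[C@H:1]1[CH2:8][O:10]1` is a three-membered ring of C1, C8 and O10, an epoxide, and C1 keeps the carbonyl carbon with its furan ring. The other product, `C[C:9](=[O:2])[OH:4]`, is acetic acid: O4 now bears the former H10, and O2 is the carbonyl oxygen on C9.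

Gas phase, electronic energies, barriers from the separated molecules; the geometries come from B3LYP-D3(BJ)/def2-SVP. 31.3 kcal/mol at M06-2X/def2-TZVP, 28.1 kcal/mol at ωB97M-V/def2-TZVP: this step's barrier moves by -3.2 kcal/mol between the two. The 149 steps of its class computed alike show -3.9 kcal/mol in the median for that change, eight of ten between -4.4 kcal/mol and -3.1 kcal/mol: this step lies inside that span. Add the class's median to a barrier at M06-2X/def2-TZVP: in eight of ten or more of these steps the sum lay within 0.8 kcal/mol of the barrier at ωB97M-V/def2-TZVP; on a next step of the class allow for as much. For this step the sum is 27.4 kcal/mol and the barrier at ωB97M-V/def2-TZVP 28.1 kcal/mol: 0.7 kcal/mol apart, within the allowance.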